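Question: which bonds change in the step `[H]/N=C(ON)/[N:5]=[CH:1]\C>>[H]/N=C(ON)/[NH+:5]=[C-:1]\C`, and how is its barrier to be stated?

The ring in which the bonds change holds three atoms at the saddle point: C1, N5 and H1. The bonds that change in this step: a hydrogen-nitrogen bond forms and a carbon-hydrogen bond breaks; the members of its class, steps that start from one molecule, drawn from two public data sets and recomputed here, share this pattern. The sorting looks at the changing bonds and at which of them share an atom, at nothing beyond in the molecule; the members hold up to 9 non-hydrogen atoms.

The reactant `[H]/N=C(/[N:5]=[CH:1]\C)ON` is an open chain with no formal charges. Its central carbon, which carries no label, bears three groups: a nitrogen joined by a double bond and carrying one hydrogen, an oxygen that leads on to a terminal amino nitrogen, and N5, joined by a single bond. N5 carries no hydrogen and stands between two carbons, the central one and C1, to which it is joined by a double bond. C1 carries H1 and a methyl group. C1 and N5 are directly bonded, so H1 passes between neighbouring atoms: C1-H1 breaks and N5-H1 forms. The product `[H]/N=C(/[NH+:5]=[C-:1]\C)ON` has one new bond, N5-H1. N5 now bears the former H1 and a formal positive charge, and C1 bears a formal negative charge, with the methyl group as its one substituent.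

The two barriers told here count from the minimum at the reactant end of the path; in this class one molecule passes through the saddle point; all at B3LYP-D3(BJ)/def2-SVP, geometries and harmonic frequencies too, as an ideal gas at 298.15 K and 1 atm. To reach a free energy of activation the electronic barrier is corrected for zero-point energy, for thermal enthalpy and, through minus the temperature times its change, for entropy. The electronic barrier of this step, 82.8 kcal/mol, becomes 77.9 kcal/mol in free energy: the correction amounts to -4.9 kcal/mol. By itself the entropy term is -0.6 kcal/mol: on one molecule's way to the saddle point, translation and nearly all rotation stay as they were. Over 197 counted steps of the class: a median correction of -3.7 kcal/mol, -4.4 kcal/mol to -3.0 kcal/mol for four in five; this step's correction lies under that range. With 3.7 kcal/mol taken off, the electronic barrier met the barrier in free energy within 0.7 kcal/mol in at least four of five counted steps; the same serves for a further step of the class. Checked on this step itself: 79.1 kcal/mol from the rule, 77.9 kcal/mol from the calculation, a distance of 1.2 kcal/mol, outside the margin.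

How often such an estimate holds was counted on some computed cases of the class; for further cases it may hold less often.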